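Two bonds have to be made in `[CH:4]#[N+:9][CH2-:6].CC[C:2](C1CC1)=[O:7]>>CC[C@@:2]1(C2CC2)[CH:4]=[N:9][CH2:6][O:7]1`: C4-C2 and C6-O7. As drawn, from left to right, this step is a 1,3-dipolar cycloaddition of a nitrile ylide to a carbonyl group. Partner A is `[CH:4]#[N+:9][CH2-:6]`, which bears C4, C6 and N9, and partner B is `CC[C:2](=[O:7])C1CC1`, which bears C2 and O7.

Now read the drawing with me. C4 and C6 are the two ends of partner A, joined through N9. C4 carries one hydrogen, C6 is a methylene end with the formal negative charge, and N9 holds the formal positive charge. In partner B, C2 and O7 make up the carbonyl group, and C2 also carries an ethyl group and a cyclopropyl group. C4 has to reach C2, and C6 has to reach O7. The drawn double bond C2-O7 drops to a single bond, the drawn triple bond C4-N9 drops to a double bond, and the product is a five-membered ring.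

What is open for you at this point? Do the two new bonds form in one stage or in two? Which of them has come further at the transition state? Where does that transition state lie between the two ends of the path?

Go to the saddle point, which has a single imaginary frequency of 365i cm-1. There you find 2.07 Å for C4-C2 and 2.38 Å for C6-O7 at the transition state. Compare a C4-C2 distance of 1.52 Å at the product end of the path and a C6-O7 distance of 1.42 Å.

Lengths alone leave you short of an answer, so turn to the bonding itself. Bond orders are Wiberg bond orders in the IAO basis, at B3LYP-D3(BJ)/def2-SVP. Which new bond has come further? At the transition state, C6-O7 is less advanced than C4-C2. The bond order of C6-O7 at the transition state, 0.19, is smaller than that of C4-C2, 0.40. Measured from end to end, C4-C2 has made 41% of its change in bond order at the transition state, and C6-O7 has made 19% of its change in bond order. And the bonds already present? You find C2-O7 with a bond order of 1.53 and N9-C6 with a bond order of 1.57.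

Where does that place the saddle point? On average the two forming bonds stand at 30% of their change in bond order, and this is an early transition state. How many stages are there? Along the path the bonds change in one stage.

Now for the energies. The setting, unless another is named: free energy (low modes after Grimme, 1 M), ωB97M-V/def2-TZVP//B3LYP-D3(BJ)/def2-SVP, the gas phase, with a barrier measured from the complex of the two partners. How do the frontier orbitals of the two partners pair up? Here the gap from the HOMO of partner A to the LUMO of partner B at B3LYP-D3(BJ)/def2-SVP, 5.3 eV, is smaller than the gap from the HOMO of partner B to the LUMO of partner A at B3LYP-D3(BJ)/def2-SVP, 6.3 eV. What does it cost you to bend each partner into shape? In the calculation, the electronic distortion energy of partner A at B3LYP-D3(BJ)/def2-SVP in the gas phase, 12.4 kcal/mol, and that of partner B, 11.6 kcal/mol, are about the same. What do the bent partners get back from each other? They have an electronic interaction energy of -18.5 kcal/mol between the two distorted partners at the transition state at B3LYP-D3(BJ)/def2-SVP in the gas phase.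

How high is the step, then? The calculation gives a 13.0 kcal/mol barrier above the complex of the two partners, in free energy (low modes after Grimme, 1 M) at ωB97M-V/def2-TZVP//B3LYP-D3(BJ)/def2-SVP in the gas phase. And where does the step end? It ends with a reaction energy of -42.8 kcal/mol between the minima at the two ends of the path, in free energy (low modes after Grimme, 1 M) at ωB97M-V/def2-TZVP//B3LYP-D3(BJ)/def2-SVP in the gas phase.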